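`O=[C:3]1[CH2:8][CH:2](Br)[CH2:7]1>>O=[C:3]=[CH2:8].Br[CH:2]=[CH2:7]`

`Cc1ccc([CH:2]2[CH2:8][C:3](=O)[CH2:7]2)cc1>>Cc1ccc([CH:2]=[CH2:7])cc1.O=[C:3]=[CH2:8]`

One class holds both reactions shown: taken from left to right as drawn, either one is a [2+2] cycloreversion of a cyclobutanone to a ketene and an alkene.

Same in both reactions: one molecule stands on the left-hand side, a four-membered carbon ring with a ketone carbonyl, and two molecules stand on the right-hand side, a ketene and an alkene. The ketene is the identical molecule in the bromo member and the 4-methylphenyl member, built from C3, C8 and the carbonyl oxygen. The bond changes are shared as well, and I write them down once. C8-C2 breaks and C7-C3 breaks, two opposite sides of the ring. C3-C8 rises to a double bond in the ketene, and C2-C7 rises to a double bond in the alkene.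

The one changed group is the substituent on C2: a bromine atom in the bromo member, a 4-methylphenyl ring in the 4-methylphenyl member. It stands directly on an atom whose bonds change. On the left-hand side, C2 is the ring carbon across from the carbonyl carbon C3. On the right-hand side, the group stands on C2 of the alkene, with C7 as the methylene end, and the ketene holds no part of it. In the 4-methylphenyl member, the methyl lies further off, at the para position of the aryl ring.

A reaction energy is, for both members, the difference between the separate, relaxed molecules of the two sides, left-hand side subtracted from right-hand side; lower means further towards the negative; at 1.0 kcal/mol or less apart, two reaction energies are too close to call; the four numbers rest on the structures optimised at B3LYP-D3(BJ)/def2-SVP, on which the harmonic frequencies are computed at the same level; the level B3LYP-D3(BJ)/def2-SVP and the gas phase are common to the four reaction energies; free energy is meant at 298.15 K, with each molecule as an ideal gas at 1 atm; one molecule ends as two in both reactions: translation and rotation are gained at the cost of vibration, a gain of entropy that the free energy counts and the electronic energy does not.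

The bromo member's reaction energy in electronic energy amounts to 27.7 kcal/mol, the 4-methylphenyl member's to 23.7 kcal/mol; the two differ by 4.0 kcal/mol, with the 4-methylphenyl member the lower.

For the reaction energy in free energy the calculation returns 11.5 kcal/mol for the bromo member and 8.0 kcal/mol for the 4-methylphenyl member; the difference comes to 3.5 kcal/mol, and the lower value belongs to the 4-methylphenyl member.

The difference, the 4-methylphenyl member's reaction energy less the bromo member's, is itself a reaction energy: that of a formal exchange, the 4-methylphenyl member's reaction run forwards and the bromo member's run backwards.

As the kind of energy changes, the bromo member's reaction energy shifts by -16.2 kcal/mol, the 4-methylphenyl member's by -15.7 kcal/mol: the difference goes from -4.0 kcal/mol to -3.5 kcal/mol, a change of 0.5 kcal/mol.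

In this class, where 49 pairs of 48 reactions are counted, 0.4 kcal/mol is the median size of a difference's change, 16.2 kcal/mol that of a reaction energy's shift; in eight pairs out of ten the change is 0.7 kcal/mol or less; a lower member is named in electronic energy in 38 pairs; in free energy that member stays lower in 38, gives way in none, and the call is too close in none; this pair is part of that count.

Given a further pair from this class, the difference in free energy can be put equal to the one in electronic energy, a rule that is off by 0.7 kcal/mol or less eight times out of ten; the lower member stays the lower in 38 of 38 pairs that can be ranked; for a single reaction energy the median shift is 16.2 kcal/mol, two times the difference's 0.4 kcal/mol or more; the accuracy of the harmonic treatment is not what these counts test.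

The rule, applied to this pair, misses by 0.5 kcal/mol, within the 0.7 kcal/mol allowed; in electronic energy as in free energy, the lower reaction energy belongs to the 4-methylphenyl member.

How often such an estimate holds was counted on some computed cases of the class; for further cases it may hold less often.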